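On the page stands one step: `CC(=O)O/[CH:5]=[CH:2]/[CH2:8][S:9][C:4]#[N:7]>>CC(=O)O[C@H:5]([CH:2]=[CH2:8])[N:7]=[C:4]=[S:9]`.

The forecaster thought of one cyclic array holding the six atoms S9, C4, N7, C5, C2 and C8.

What does the drawing itself show? On the left, C5 carries the acetate oxygen and a double bond to C2. C2 is joined to the methylene carbon C8, and C8 holds the sulfur S9. S9 is bonded to C4, and C4 is triply bonded to N7. On the right, the acetate oxygen and N7 sit on the same carbon, C5. C2 and C8 share the double bond, and N7, C4 and S9 make up the isothiocyanate group. One bond forms and one breaks as drawn: N7-C5 forms and S9-C8 breaks. C2-C5 drops to a single bond, and C8-C2 rises to a double bond. C4-S9 rises to a double bond, and N7-C4 drops to a double bond.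

The step drawn here, read from left to right, is a [3,3]-sigmatropic rearrangement of an allylic cyanate or thiocyanate to an isocyanate or isothiocyanate.

How high should the climb be? The forecaster reasoned that the acetate oxygen would enrich C5 and make it a good terminus for the nitrogen, but the premise is mistaken, since that oxygen enriches the far alkene carbon C2 rather than C5. The forecaster thought that nitrogen and oxygen on one carbon would be a stabilizing arrangement. It reasoned that the isothiocyanate should be more stable than the thiocyanate, so the step should release energy. The forecaster argued that a donor at the bond-forming end should pull the barrier below that of a bare allyl system. From these thoughts the forecaster guessed a figure for the barrier.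

How far apart should the reacting atoms stand at the transition state? The forecaster expected the long and soft sulfur-carbon bond to have gone a good way in distance by then. The short nitrogen-carbon bond should still be forming at that point. The forecaster guessed a length for each.

Where on the path should the transition state stand? The forecaster argued that the step would release energy yet would still need considerable reorganisation of the triple bond into the cumulene. It concluded that the transition state should lie near the middle of the path. It should be neither distinctly early nor distinctly late.

Now to the calculation, starting with the height of the climb. Unless something else is named, barriers are counted from the minimum at the reactant end of the path and given in electronic energy, in the gas phase, at ωB97M-V/def2-TZVP//B3LYP-D3(BJ)/def2-SVP. For the step as drawn, the calculation gives a 23.2 kcal/mol barrier at ωB97M-V/def2-TZVP//B3LYP-D3(BJ)/def2-SVP in the gas phase, in electronic energy, above the minimum at the reactant end of the path. The blind forecast of 23.0 kcal/mol for the barrier in electronic energy above the minimum at the reactant end of the path at ωB97M-V/def2-TZVP//B3LYP-D3(BJ)/def2-SVP in the gas phase lies 0.2 kcal/mol under the calculated value and counts as a hit.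

How do the two ends of the path compare? The whole step comes with a reaction energy of -3.1 kcal/mol at ωB97M-V/def2-TZVP//B3LYP-D3(BJ)/def2-SVP in the gas phase, in electronic energy, between the minima at the two ends of the path.

Next comes the forming bond, with its end point for scale. The finished product has N7-C5 measuring 1.43 Å at the product end of the path. The optimised transition state has N7-C5 measuring 2.15 Å at the transition state. The forecast of 2.05 Å for N7-C5 is 0.10 Å shorter than the calculated value and counts as a hit.

The breaking bond gets the same treatment. The reactant holds S9-C8 measuring 1.88 Å at the reactant end of the path. In the computed transition state the same atoms show S9-C8 measuring 2.74 Å at the transition state. The forecast of 2.55 Å for S9-C8 is 0.19 Å shorter than the calculated value.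

What do the other bonds of the ring look like at that point? The charges are IAO charges and the bond orders are of Wiberg's kind, in the IAO basis, at B3LYP-D3(BJ)/def2-SVP. Around the six atoms, the calculation has a bond order of 1.53 for C4-S9 at the transition state, a bond order of 1.62 for C8-C2 and a bond order of 2.39 for N7-C4. The remaining ring bond comes in with a bond order of 1.31 for C2-C5.

And the charges on the atoms that trade bonds? For sulfur, the calculation has 0.22 e on S9 at the reactant end of the path and -0.05 e on S9 at the transition state. Nitrogen has -0.23 e on N7 at the reactant end of the path and -0.34 e on N7 at the transition state. The methylene carbon has -0.29 e on C8 at the reactant end of the path and -0.21 e on C8 at the transition state.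

The remaining question is how far each bond has travelled. The new bond stands at a bond order of 0.28 for N7-C5, and N7-C5 has covered 29% of the way to its product bond order. On the sulfur side stands a bond order of 0.24 for S9-C8, and S9-C8 has covered 74% of the way to its product bond order. S9-C8 is further along than N7-C5 at the transition state, and along the path S9-C8 changes before N7-C5. The path has a single stage. On average the two forming and breaking bonds stand at 51% of their change in bond order at the transition state. The blind forecast that the transition state would be central holds: this is a central transition state.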